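What did the forecaster have to go on? It had the two drawn structures, the list of bonds that change, the level of theory and the medium. It had no geometry of the saddle point and no energy.

What do the structures show? The reactant is `C/[C:4]([O:2][C:7](C)=O)=[CH:3]\N` and the product is `C[C:4](=[O:2])[CH:3](N)[C:7](C)=O`. In the reactant an acetyl group is bonded through its carbonyl carbon C7 to the oxygen O2. O2 is bonded to C4, and C4 is doubly bonded to C3, the carbon that bears the amino group. In the product the acetyl group is bonded to C3. Between the two pictures C7-O2 breaks and C3-C7 forms. C3-C4 drops to a single bond, and C4-O2 rises to a double bond. The reacting atoms C4, O2, C7 and C3 form a ring of four atoms at the transition state.

How did the forecaster arrive at a barrier? The forecaster reasoned that a shift of the acyl group within so small a ring should be costly, because it thought the ring could not give good overlap to the forming and the breaking bond at once. It reasoned, mistakenly, that the amino group would push electron density toward C3, so that the attack on C7 should look like the addition of an enamine to an ester; in an enamine the amino group makes the far carbon, here C4, the nucleophilic one. The forecaster pictured a polarised transition state. It expected this polarisation to bring the barrier down from what a purely four-centre shift would ask. The forecaster thought that the small ring and the loss of the conjugated enamine would keep the cost up all the same.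

How did it arrive at the two lengths and at the position? The forecaster argued that making and breaking would be coupled in the tight ring, so it expected the two partial bonds to be stretched to a comparable extent. The forecaster judged the product to be the side of lower energy, and it concluded that the transition state should be central.

What does the saddle point look like? The calculation gives 1.77 Å for C7-O2 and 2.11 Å for C3-C7 at the transition state. A word on definitions: charges are IAO charges and bond orders are Wiberg bond orders in the IAO basis, at B3LYP-D3(BJ)/def2-SVP on the data set's geometries. Across the two partial bonds the calculation gives a C7-O2 bond order of 0.49 at the transition state and a C3-C7 bond order of 0.34. The other two ring bonds show a C3-C4 bond order of 1.31 and a C4-O2 bond order of 1.32. On how much each partial bond has changed: C7-O2 stands at 54% of its change in bond order, and C3-C7 stands at 36% of its change in bond order. On the pair as a whole: the two forming and breaking bonds have made 45% of their change in bond order on average.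

Where does the charge sit? The calculation puts 0.45 e on C7, -0.17 e on C3 and -0.43 e on O2.

How high is the barrier? A convention comes in here: unless something else is named, an energy here is an electronic energy at B3LYP-D3/TZVP in the gas phase, and a barrier is counted from the reactant as the data set optimised it on its own. The saddle point and the energies, at B3LYP-D3/TZVP, come from the RGD1 data set, which assigned the saddle point to this reaction with a trained classifier and reports no path followed from it at a DFT level; ours, on the data set's geometries, are the bond orders and charges, at B3LYP-D3(BJ)/def2-SVP. The data set lists this step in the opposite direction: the side told here as the reactant is the one that it lists as the product, and the barrier told here is counted from the data set's own energies of the saddle point and of that side. For the acyl shift the calculation gives a barrier of 47.6 kcal/mol in electronic energy at B3LYP-D3/TZVP in the gas phase (above the reactant as the data set optimised it on its own).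

How do the two sides compare? The calculation gives a -3.0 kcal/mol reaction energy in electronic energy at B3LYP-D3/TZVP in the gas phase (between the molecules of the two sides, each as the data set optimised it on its own). For the way back it gives a reverse barrier in electronic energy at B3LYP-D3/TZVP in the gas phase (above the product as the data set optimised it on its own) that comes to 50.7 kcal/mol.

What became of the forecast, item by item? On the barrier: the blind forecast of 36.0 kcal/mol for the barrier in electronic energy at B3LYP-D3/TZVP in the gas phase (above the reactant as the data set optimised it on its own) came out 11.6 kcal/mol too low. On the breaking bond: the blind forecast of 1.85 Å for C7-O2 at the transition state came out 0.08 Å too long, which counts as a hit. On the forming bond: the forecast of 2.05 Å for C3-C7 came out 0.06 Å too short, which counts as a hit. On the position of the saddle point: the blind forecast that the transition state would be central holds: this is a central transition state.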